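Which bonds does the step `[CH2:7]=[O+:1][O-:9].CC(=O)c1ccc([CH:3]=[CH2:6])cc1>>CC(=O)c1ccc([C@@H:3]2[CH2:7][O:1][O:9][CH2:6]2)cc1` make and lose, and what stands at its reacting atoms? The step drawn here, read from left to right, is a 1,3-dipolar cycloaddition of a carbonyl oxide to an alkene. The carbonyl oxide `[CH2:7]=[O+:1][O-:9]` carries two hydrogens on its carbon C7, which is double-bonded to O1. O1 bears the formal positive charge, and O9, with O1 as its one neighbour, bears the formal negative charge. The alkene `[CH2:6]=[CH:3]c1ccc(C(C)=O)cc1` has a terminal methylene carbon, C6, and a carbon, C3, that holds one hydrogen and a benzene ring. That ring has an acetyl group at the position para to C3. The product side is one molecule, `CC(=O)c1ccc([CH:3]2[CH2:7][O:1][O:9][CH2:6]2)cc1`, with no formal charges. Its five-membered ring holds C3, C7, O1, O9 and C6 in that sequence. C7-C3 is a new bond, joining the carbon of the carbonyl oxide to the ring-bearing carbon of the alkene. O9-C6 is the other new bond, joining the terminal oxygen to the methylene end of the alkene. C7-O1 drops to a single bond. C3-C6 drops to a single bond. In the first drawing of the product, C3 carries a stereo mark, with its hydrogen, the benzene ring, C7 and C6 as its four substituents, but it is not a stereocentre, since only the labels tell C7 and C6 apart. By reaction energy is meant the difference between the separate, relaxed molecules of the two sides; both levels are run on one set of geometries, from B3LYP-D3(BJ)/def2-SVP; all energies are electronic energies in the gas phase. This step's reaction energy reads -64.5 kcal/mol at B3LYP-D3(BJ)/def2-SVP and -57.8 kcal/mol at B3LYP-D3(BJ)/def2-TZVP: a shift of +6.7 kcal/mol. Over 241 counted steps of this class, the median shift is +7.1 kcal/mol and eight of ten fall between +6.5 kcal/mol and +8.1 kcal/mol; among those counted, this step lies inside that span. On a further step of the class, add 7.1 kcal/mol to the value at B3LYP-D3(BJ)/def2-SVP, and the result estimates its reaction energy at B3LYP-D3(BJ)/def2-TZVP; the margin is 1.0 kcal/mol, that span's farthest reach from its median; such a margin covers the move from one level to the other and says nothing of the error left at the second. Applied to this step, the rule turns -64.5 kcal/mol into -57.4 kcal/mol (plus 7.1 kcal/mol); the value computed at B3LYP-D3(BJ)/def2-TZVP is -57.8 kcal/mol, a gap of 0.4 kcal/mol, inside the margin. With the geometries unchanged, a better level, ωB97M-V/def2-TZVP, gives this step a reaction energy of -68.9 kcal/mol.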